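Which number is "the barrier" of this reaction, when one saddle point can be quoted in several ways?

Let us start with the drawing, because a barrier belongs to a particular step: `N#Cc1cccc([C:4]#[N+:9][O-:6])c1.FC(F)(F)[C:8]#[C:2]C(F)(F)F>>N#Cc1cccc(-[c:4]2[n:9][o:6][c:2](C(F)(F)F)[c:8]2C(F)(F)F)c1`. On the left, the carbon end of the dipole, C4, carries an aryl ring with a cyano group in the meta position. The other end, O6, is bonded to N9 alone. In the alkyne, C8 and C2 each bear a trifluoromethyl group. Two bonds form, C4-C8 and O6-C2, and the reacting atoms make a ring of five atoms at the transition state.

The step drawn here, read from left to right, is a 1,3-dipolar cycloaddition of a nitrile oxide to an alkyne.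

Now, what could one foresee from these structures? The forecaster expected the two trifluoromethyl groups to pull electron density out of the triple bond and to lower its empty orbital. It reasoned that the filled orbital of the dipole would donate into that empty orbital. That should bring the barrier down against an unactivated alkyne. The forecaster judged that the meta cyano group would work slightly against this. It expected some cost from the trifluoromethyl groups beside both forming bonds. The forecaster concluded that the activation would outweigh this cost. For the reaction energy the forecaster expected the change from triple bond and dipole to an aromatic isoxazole ring to release energy. It thought the trifluoromethyl groups would neither stabilise nor destabilise the ring greatly relative to the alkyne.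

Now for the energies: unless something else is named, barriers are counted from the separated molecules and given in electronic energy, in the gas phase, at ωB97M-V/def2-TZVP//B3LYP-D3(BJ)/def2-SVP. The calculation finds a barrier of 8.7 kcal/mol above the separated molecules, in electronic energy at ωB97M-V/def2-TZVP//B3LYP-D3(BJ)/def2-SVP in the gas phase. The blind forecast of 10.0 kcal/mol for the barrier in electronic energy above the separated molecules at ωB97M-V/def2-TZVP//B3LYP-D3(BJ)/def2-SVP in the gas phase was 1.3 kcal/mol too high, which counts as a hit.

That is our starting point, and we change one thing at a time. Zero-point energy enters first, and the saddle point stands at a barrier of 9.1 kcal/mol above the separated molecules, in electronic energy with zero-point energy at ωB97M-V/def2-TZVP//B3LYP-D3(BJ)/def2-SVP in the gas phase. Enthalpy is next, with a barrier of 8.9 kcal/mol above the separated molecules, in enthalpy at ωB97M-V/def2-TZVP//B3LYP-D3(BJ)/def2-SVP in the gas phase. Free energy then brings a barrier of 21.9 kcal/mol above the separated molecules, in free energy (harmonic, 1 atm) at ωB97M-V/def2-TZVP//B3LYP-D3(BJ)/def2-SVP in the gas phase. The barrier, counted from the separated molecules, rises by 13.2 kcal/mol when free energy (harmonic, 1 atm) takes the place of electronic energy at B3LYP-D3(BJ)/def2-SVP in the gas phase.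

The treatment of low modes after Grimme gives each vibration an entropy between that of a harmonic oscillator and that of a free rotor, closer to the rotor the softer the vibration, and it leaves zero-point energy and enthalpy harmonic. With that treatment the saddle point has a barrier of 22.9 kcal/mol above the separated molecules, in free energy (low modes after Grimme, 1 atm) at ωB97M-V/def2-TZVP//B3LYP-D3(BJ)/def2-SVP in the gas phase. The standard state comes last, and the harmonic treatment now gives a barrier of 20.0 kcal/mol above the separated molecules, in free energy (harmonic, 1 M) at ωB97M-V/def2-TZVP//B3LYP-D3(BJ)/def2-SVP in the gas phase. The Grimme treatment gives a barrier of 21.0 kcal/mol above the separated molecules, in free energy (low modes after Grimme, 1 M) at ωB97M-V/def2-TZVP//B3LYP-D3(BJ)/def2-SVP in the gas phase.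

Where does the step lead? The path ends with a reaction energy of -77.8 kcal/mol between the minima at the two ends of the path, in electronic energy at B3LYP-D3(BJ)/def2-SVP in the gas phase. It also shows a reaction energy of -83.8 kcal/mol between the minima at the two ends of the path, in electronic energy at ωB97M-V/def2-TZVP//B3LYP-D3(BJ)/def2-SVP in the gas phase. The relaxed molecules show a reaction energy of -88.8 kcal/mol between the separate, relaxed molecules of the two sides, in electronic energy at ωB97M-V/def2-TZVP//B3LYP-D3(BJ)/def2-SVP in the gas phase. The blind forecast of -72.0 kcal/mol for the reaction energy in electronic energy between the separate, relaxed molecules of the two sides at ωB97M-V/def2-TZVP//B3LYP-D3(BJ)/def2-SVP in the gas phase was 16.8 kcal/mol too high.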